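Start with what the forecaster had in front of it: the structures, the bonds that change, the level and the medium. It saw no number of the calculation. Here is the reaction as drawn: `[C@H]1(SC[C@H]([N:3]1CCC[CH2:2][Br:1])C(=O)Nc1cc(ccc1)C(=O)c1ccccc1)c1cccnc1>>C1[CH2:2][N+:3]2(CC1)[C@@H](CS[C@H]2c1cnccc1)C(Nc1cc(C(c2ccccc2)=O)ccc1)=O.[Br-:1]`. The step is a ring closure in which an amine drives out bromide from its own chain.

What can you read off the drawing? N3 sits in a ring that also holds a sulfur atom. The chain on N3 carries Br1 on C2. N3-C2 forms and C2-Br1 breaks. In the product N3 bears a formal positive charge, and bromide stands apart as the anion.

Now put yourself in the forecaster's place. What should make this step costly? The forecaster reasoned that charge would be created from a neutral molecule in the gas phase. It expected that to push the transition state late. The forecaster pictured C2-Br1 as stretched well beyond its normal length. The forecaster pictured N3-C2 as moderately longer than its final length.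

What about the nucleophile? The forecaster judged N3 a weak one. It reasoned that the electron-withdrawing neighbours on the ring would lower its lone-pair availability and raise the barrier.

And what might help? The forecaster reasoned that the tether between N3 and C2 would ease the entropic penalty. It argued that the amide hydrogen could reach toward the departing bromide. It thought that electrostatics would hold the new positive charge and the bromide close. The forecaster expected these effects to bring the barrier appreciably below that of an unassisted gas-phase case.

Now for the calculation. The energies and coordinates were computed with OrbMol v2 (a neural network potential). Gas-phase free energy (low modes treated after Grimme, 298 K, 1 atm) is meant, measured from the reactant-side minimum.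

How high is the step? You get a barrier of 30.9 kcal/mol. The blind guess of 24.0 kcal/mol for the barrier turned out 6.9 kcal/mol too low. Next comes a reaction energy of -2.5 kcal/mol from one end of the path to the other, with the products still together as an ion pair. The barrier is that of a single initial conformer.

How far have the two bonds changed at the transition state? The bond orders are of Wiberg's kind, taken from GFN2-xTB. The optimised structure has N3-C2 with a bond order of 0.35 at the transition state and C2-Br1 with a bond order of 0.52.

And the lengths? For the breaking bond the computation returns C2-Br1 at 1.95 Å at the start of the path and C2-Br1 at 2.56 Å at the saddle point. The guess of 2.52 Å for C2-Br1 ended up 0.04 Å too short. The forming bond shows N3-C2 at 1.52 Å at the path's product end and N3-C2 at 1.99 Å at the saddle. The forecast of 2.03 Å for N3-C2 turned out 0.04 Å too long. The potential stands in for ωB97M-V/def2-TZVPD.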